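Note to self: start with what hangs on the reacting atoms. Two molecules stand on the left. In `CC[N+:4](=[CH2:5])[O-:8]`, N4 carries an ethyl group and a formal positive charge, is double-bonded to the methylene carbon C5, and holds O8, which carries a formal negative charge. In `C[C:7]([N+](=O)[O-])=[CH2:3]`, C7 carries a methyl group and a nitro group and is double-bonded to the methylene carbon C3. One molecule stands on the right: `CC[N:4]1[CH2:5][C@@:7](C)([N+](=O)[O-])[CH2:3][O:8]1`. The step drawn here, read from left to right, is a 1,3-dipolar cycloaddition of a nitrone to an alkene.

Compare the two sides atom by atom. Two bonds are new: C5-C7 forms and O8-C3 forms. C5-N4 drops to a single bond, and C7-C3 drops to a single bond. Note the orientation as drawn: C5 ends up on C7, the alkene carbon with the two substituents, while O8 ends up on the methylene end, C3. The product ring has five atoms, in the sequence N4, C5, C7, C3, O8, closing back on N4. The formal charges on N4 and O8 are gone on the product side. C7 is the drawn stereocentre, and its four neighbours are C5, C3, the methyl carbon and the nitro nitrogen.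

Reaction energies are differences between the separate, relaxed molecules of the two sides; both levels are run on one set of geometries, from B3LYP-D3(BJ)/def2-SVP; the energies are electronic, in the gas phase. The reaction energy of this step is -30.0 kcal/mol at B3LYP-D3(BJ)/def2-SVP, -22.4 kcal/mol at B3LYP-D3(BJ)/def2-TZVP; the shift is +7.6 kcal/mol. Over 482 counted steps of this class, shifts run from +6.2 kcal/mol to +8.4 kcal/mol in eight cases of ten, with a median of +7.3 kcal/mol; among those counted, this step lies inside that span. Given a further step of the class, add 7.3 kcal/mol to its reaction energy at B3LYP-D3(BJ)/def2-SVP to estimate the one at B3LYP-D3(BJ)/def2-TZVP, with a margin of 1.1 kcal/mol, that span's farthest reach from its median; the margin is on the shift between the two levels alone, not on how accurate either level is. This step by the rule: -30.0 kcal/mol plus 7.3 kcal/mol comes to -22.7 kcal/mol; at B3LYP-D3(BJ)/def2-TZVP the calculation gives -22.4 kcal/mol; the difference, 0.3 kcal/mol, is inside the margin. With the geometries unchanged, a better level, ωB97M-V/def2-TZVP, gives this step a reaction energy of -33.6 kcal/mol.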